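`[BH3-:7][NH3+:1].C[C:8](C)=[N:4]c1ccccc1F`

Two methyl groups sit on C8 of the imine `C[C:8](C)=[N:4]c1ccccc1F`, and a phenyl ring sits on N4, with a fluorine on the ring carbon next to the one bonded to N4; its partner is the amine borane `[BH3-:7][NH3+:1]`. The product side holds `[BH2:7][NH2:1]` and `C[CH:8](C)[NH:4]c1ccccc1F`. As drawn, from left to right, this step is a transfer of two hydrogens from an amine borane to an imine.

The amine borane is drawn with a formal positive charge on N1 and a formal negative charge on B7, and each of these two atoms bears three hydrogens. H1 is the reacting hydrogen on N1, and H7 the reacting hydrogen on B7. The boron-nitrogen product is drawn with neither formal charge and with two hydrogens on each of B7 and N1. Two bonds break, H1-N1 and B7-H7. Two bonds are new on the product side, H1-N4 and H7-C8. The hydrogen drawn on the negatively charged atom stands on carbon in the product, and the one drawn on the positively charged atom stands on nitrogen. C8-N4, a double bond in the imine, drops to a single bond in the amine on the product side. In that amine, C8 has four single bonds and N4 has three.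

Everything here is at B3LYP-D3(BJ)/def2-SVP in the gas phase, the geometries and harmonic frequencies too; throughout this class two molecules become two others; the two reaction energies told here are taken between the separate, relaxed molecules of the two sides, as the product side's energy less the reactant side's; 298.15 K, every species an ideal gas at 1 atm. The electronic reaction energy of this step, -29.1 kcal/mol, becomes -27.1 kcal/mol in free energy: the correction amounts to +2.0 kcal/mol. By itself the entropy term is +0.4 kcal/mol: no molecule is gained or lost, so little free motion is traded for vibration or back; the rest of the correction, +1.6 kcal/mol, is zero-point energy and thermal enthalpy. Class aside, over 2,071 computed steps in which two molecules become two others, none larger than 23 non-hydrogen atoms, the middle one of the corrections is +1.9 kcal/mol; four in five stay between +0.1 kcal/mol and +3.7 kcal/mol; for a step whose class is not counted, that gives: electronic reaction energy plus 1.9 kcal/mol, margin 1.8 kcal/mol. A step run backwards has the opposite correction, though, so that estimate holds only for steps like those counted. Counting this class alone, 127 steps give a median correction of +1.8 kcal/mol, four in five between +1.1 kcal/mol and +2.8 kcal/mol; the step told here stands inside that range. With the class known, add 1.8 kcal/mol to a further step's electronic reaction energy to get the one in free energy, with a margin of 1.0 kcal/mol, as far as that range reaches from the median; a margin here is on the correction alone, not on the reaction energy's own accuracy. The coarser rule, worked on this step, gives -27.2 kcal/mol where the calculation has -27.1 kcal/mol: 0.1 kcal/mol apart, inside the coarser rule's margin of 1.8 kcal/mol. With the class known, -29.1 kcal/mol plus 1.8 kcal/mol comes to -27.3 kcal/mol, which leaves 0.2 kcal/mol to the computed -27.1 kcal/mol, inside the class's margin of 1.0 kcal/mol; on this step the rule by the count of molecules is the closer of the two.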